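How far along its path does the saddle point of this step lie, and does the step go with the others of its class?

Let us begin at the reactant end of the path, where every bond is still as drawn on the left of this reaction: `CNC(=O)[C:7](/[CH:2]=[CH:5]\[CH:6]=[CH2:9])=[O:1]>>CNC(=O)[C:7]1=[CH:2][CH:5]=[CH:6][CH2:9][O:1]1`. As drawn, from left to right, this step is a 6 pi electrocyclic ring closure.

Take the left side atom by atom. O1 is a carbonyl oxygen, double-bonded to C7. C7 is joined by a single bond to C2, and from C2 a chain of four carbons runs on: C2 is double-bonded to C5, C5 is singly bonded to C6, and C6 is double-bonded to C9. The six atoms O1, C7, C2, C5, C6 and C9 therefore make one open line of alternating bonds: double, single, double, single, double. The double bond between C2 and C5 is drawn cis, with C7 and C6 on the same side of it.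

What do these atoms carry? C9 is a methylene end with two hydrogens. C2, C5 and C6 each carry one hydrogen. O1 carries nothing beyond its bond to C7. C7 bears the one substituent among them, a methylamide group attached through its own carbonyl carbon, so the ketone carbonyl at C7 has the amide carbonyl right next to it. The nitrogen of that group bears a methyl group and a hydrogen.

Now read across the arrow. The two ends of the line meet: C9-O1 forms, and this new bond closes the ring. Each of the remaining bonds of the line changes its order. C7-O1 drops to a single bond. C2-C7 rises to a double bond. C5-C2 drops to a single bond. C6-C5 rises to a double bond. C9-C6 drops to a single bond.

The right side is a six-membered ring of five carbons and one oxygen, with two double bonds in it. O1 is bonded to two carbons, C7 and C9. C9 is the ring carbon with two hydrogens. C7 stands between O1 and C2, is double-bonded to C2, and still bears the methylamide group.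

Energies are electronic, at B3LYP-D3(BJ)/def2-SVP in the gas phase, counted from the minimum at the reactant end of the path; how far a bond has come means the share made of its change in Wiberg bond order between the path's two ends. The barrier comes to 16.8 kcal/mol, the reaction energy to -4.2 kcal/mol. The saddle point has C9-O1 at 1.96 Å (bond order 0.40). 39%: so far the forming bond has come at the saddle point; over 174 steps of the class, computed alike, the median is 40%, and the middle eight tenths run from 37% to 41%: this step lies inside that span. Halved at the median of their reaction energies, -22.7 kcal/mol, these steps show a median of 41% at the saddle points of the more downhill half and of 39% in the other half: 2 points apart, the more downhill half the further along, but step by step the tie is weak (a correlation of -0.45 between reaction energy and progress; short of -0.50): in this class the two halves do not part clearly; this step is of the less downhill half. The 87 classes computed alike, cut in three by their median reaction energies: in the most downhill third (-107.9 kcal/mol to -31.5 kcal/mol) the classes' saddle points lie at a median of 27%, in the middle third at 39%, in the third at the uphill end (-9.5 kcal/mol to +39.7 kcal/mol) at 51%; this step's class, at -22.7 kcal/mol, is of the middle third; for related steps textbooks know this direction, the more downhill the earlier the saddle point, as the Hammond postulate; inside this step's own class, as said, the halves do not show it. Within 3 points of the median of this step's class: there lie eight of ten or more of its steps, and so much a next step of the class has to allow for.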